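Look at the drawing and ask what sits at each reacting atom: `c1ccc([N-:4][N+:8]#[CH:7])cc1.C1CC1[C:9]#[CH:5]>>c1ccc(-[n:4]2[n:8][cH:7][cH:5][c:9]2C2CC2)cc1`. The step drawn here, read from left to right, is a 1,3-dipolar cycloaddition of a nitrile imine to an alkyne. Where is the phenyl group in the nitrile imine? You find it on N4, the nitrogen with the formal minus charge. Its neighbour N8 bears the formal plus charge and is triple-bonded to C7, and C7 carries one hydrogen. Now the alkyne: what sits on its two carbons? C9 bears the cyclopropyl group, and C5 carries one hydrogen. Which atoms meet? You have C7-C5 as a new bond between the two hydrogen-bearing carbons, and N4-C9 as a new bond between the phenyl-bearing nitrogen and the cyclopropyl-bearing carbon. What ring do you get in the product? It has five members, in the sequence N4, N8, C7, C5, C9. And the two triple bonds of the starting molecules? C7-N8 and C5-C9 are both drawn as bonds of that ring, and the product carries no formal charge on N4 or N8.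

The structures are the gas-phase ones throughout, and a solvent model is laid on them in single-point calculations; the level is B3LYP-D3(BJ)/def2-SVP throughout, and the kind of energy is electronic; as its zero a barrier has the separated molecules. For this step the calculation gives a barrier of 4.2 kcal/mol in the gas phase and of 5.8 kcal/mol in a conductor-like polarizable continuum model of acetonitrile; that makes a shift of +1.6 kcal/mol. With 341 steps of this class counted, a median shift of +2.1 kcal/mol is found, and a span of +1.3 kcal/mol to +3.1 kcal/mol for eight of ten; this step belongs to those counted and lies within that span. As for a further step of this class, to get the barrier in the conductor-like model of acetonitrile, add 2.1 kcal/mol to the one in the gas phase, the margin being 1.0 kcal/mol, the span's greatest distance from the median; no error of a continuum model is in that margin, only the spread of the shift. For the step at hand, 4.2 kcal/mol plus 2.1 kcal/mol gives 6.3 kcal/mol; computed in the conductor-like model of acetonitrile, the barrier is 5.8 kcal/mol; the two lie 0.5 kcal/mol apart, inside the margin; the barrier in the gas phase, left as it is, lies 1.6 kcal/mol from the value computed in the conductor-like model of acetonitrile.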